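The question is how high the barrier is and what the transition state looks like when the two molecules of `CC=[C:3]=[O:4].C[C:1](F)=[C:7]=O>>C/C=[C:3]1\[O:4][C:7](=O)[C@:1]1(C)F` combine. The forecaster could see the structures, the bonds that change, the level and the medium, and it could see no number of the calculation. As drawn, from left to right, this step is a [2+2] cycloaddition of two ketenes to a 4-alkylidene beta-lactone (the diketene type). Partner A is `CC=[C:3]=[O:4]`, which bears C3 and O4, and partner B is `C[C:1](F)=[C:7]=O`, which bears C1 and C7.

The structures can be read directly. In partner A, C3 is the central carbon, double-bonded to O4 and to a carbon that bears a methyl group. In partner B, C1 bears a methyl group and a fluorine and is double-bonded to C7, and C7 carries the oxygen. The product as drawn holds a four-membered ring. Its ring atoms are C1, C3, O4 and C7. Two bonds must form, C1-C3 and C7-O4, and C1-C7 and C3-O4 each drop to a single bond. The outer double bond on C3 and the carbonyl on C7 remain in the product, and C1 ends up with four substituents: methyl, fluorine, C3 and C7.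

The forecaster reasoned that C1 would act as the nucleophilic terminal carbon and would attack the electrophilic C3. It reasoned that O4 would become nucleophilic as that bond formed and would swing toward C7. The forecaster pictured the two molecules lying roughly perpendicular. It assumed that the orbitals on C3 and O4 would be orthogonal. The forecaster expected the methyl groups to help the attack a little. It expected the fluorine and the new quaternary carbon at C1 to keep the barrier up. For the geometry, C1-C3 should have the length typical of a partly formed bond between two carbons. C7-O4 should remain long and should close largely past the barrier. The forecaster concluded that the transition state would be central, since it pictured one bond partly formed and the other hardly begun in a moderately exothermic step.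

Now the calculation. It locates a saddle point with a single imaginary frequency of 310i cm-1. The optimised structure has C1-C3 measuring 1.80 Å at the transition state. The forecast of 2.10 Å for C1-C3 was 0.30 Å too long. Turning to the other forming bond, the same structure has C7-O4 measuring 2.75 Å. The forecast of 2.55 Å for C7-O4 was 0.20 Å too short. For comparison, the ring has C1-C3 measuring 1.52 Å at the product end of the path and C7-O4 measuring 1.39 Å. The motion across the saddle point is shared out as well: C1-C3 makes up 87% of the stretching of the two forming bonds in the imaginary mode, and C7-O4 makes up 13% of the stretching of the two forming bonds in the imaginary mode.

How far have the bonds come by this point? Bond orders are Wiberg bond orders in the IAO basis, at B3LYP-D3(BJ)/def2-SVP. The forming bonds appear as C1-C3 with a bond order of 0.53 at the transition state and C7-O4 with a bond order of 0.10. The other two changing bonds appear as C1-C7 with a bond order of 1.20 and C3-O4 with a bond order of 1.60. C1-C3 stands at 55% of its change in bond order, and C7-O4 stands at 9% of its change in bond order. The two forming bonds have made 32% of their change in bond order on average. The blind forecast that the transition state would be central does not hold: this is an early transition state. The path has a single stage, and along the path C1-C3 changes before C7-O4.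

What does it cost to reach this structure? Barriers are counted from the separated molecules; unless something else is named they are given in electronic energy, in the gas phase, at M06-2X/def2-TZVP//B3LYP-D3(BJ)/def2-SVP. The price of bending both molecules into their saddle-point shapes comes in here: the electronic distortion energy of partner B at B3LYP-D3(BJ)/def2-SVP in the gas phase, 10.1 kcal/mol, is smaller than that of partner A, 21.7 kcal/mol. Against that price stands an electronic interaction energy of -20.9 kcal/mol between the two distorted partners at the transition state at B3LYP-D3(BJ)/def2-SVP in the gas phase. The 21.7 kcal/mol of electronic energy to distort partner A, the 10.1 kcal/mol of electronic energy to distort partner B and the electronic interaction energy of -20.9 kcal/mol between them add up to the barrier of 10.9 kcal/mol in electronic energy above the separated molecules at B3LYP-D3(BJ)/def2-SVP in the gas phase. On the frontier orbitals, the gap from the HOMO of partner A to the LUMO of partner B at B3LYP-D3(BJ)/def2-SVP, 4.3 eV, is smaller than the gap from the HOMO of partner B to the LUMO of partner A at B3LYP-D3(BJ)/def2-SVP, 5.2 eV. Over the whole step, the calculation has a reaction energy in electronic energy between the separate, relaxed molecules of the two sides at M06-2X/def2-TZVP//B3LYP-D3(BJ)/def2-SVP in the gas phase that comes to -41.4 kcal/mol. The answer on the height of the climb is a 14.2 kcal/mol barrier in electronic energy above the separated molecules at M06-2X/def2-TZVP//B3LYP-D3(BJ)/def2-SVP in the gas phase. The blind forecast of 26.0 kcal/mol for the barrier in electronic energy above the separated molecules at M06-2X/def2-TZVP//B3LYP-D3(BJ)/def2-SVP in the gas phase was 11.8 kcal/mol too high.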